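`COC(=O)c1cc[c:8]([N+:6]#[C-:3])cc1`

C8-C3 has to be made and C8-N6 has to be broken. These two bonds are the whole of the change in connectivity. In the reactant, `COC(=O)c1cc[c:8]([N+:6]#[C-:3])cc1`, the ring carbon C8 carries N6, and N6 carries the terminal carbon C3. N6 bears a formal positive charge and C3 a formal negative one. In the product, `COC(=O)c1cc[c:8]([C:3]#[N:6])cc1`, C8 carries C3, and C3 carries N6 at the outer end of the group, with neither atom charged as drawn. C3 and N6 stay joined by a triple bond on both sides of the arrow. The pair swaps ends on the ring: the atom at the outer end comes to stand on C8, and the atom on C8 comes to stand at the outer end. The six-membered ring and the methyl ester group are drawn the same on both sides. The ester group stands on the ring atom opposite C8.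

As drawn, from left to right, this step is a rearrangement of an isocyanide to a nitrile.

What is open can be put as questions. What are the distances at C8 at points along the path? Where on the path does the transition state lie? Do the two bonds change together or one after the other? How high is the barrier, and how do the two ends of the path compare in energy?

Two conventions come in here, before any height or bond order is named. Energies are given in electronic energy at B3LYP-D3(BJ)/def2-SVP in the gas phase, unless something else is named, and a barrier is counted from the minimum at the reactant end of the path. The bond orders are of Wiberg's kind, in the IAO basis and the charges are IAO charges.

C8 is the atom to watch, with its two distances, one to C3 and one to N6. Each distance comes with its bond order, and the energy stands beside them. In the calculation, at 49% of the stretch of the path in which the bonds change the electronic energy at B3LYP-D3(BJ)/def2-SVP in the gas phase is 40.5 kcal/mol above the minimum at the reactant end of the path, with C8-C3 at 1.75 Å (bond order 0.49), C8-N6 at 1.63 Å (0.65).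

That leaves the top of the climb. Where does the transition state lie? The transition state lies at 62% of the stretch of the path in which the bonds change. How does its position read in terms of the bonds? Judged by how far the bond changes have come, the transition state is central. How high does it stand? The climb comes out as a 42.4 kcal/mol barrier in electronic energy above the minimum at the reactant end of the path at B3LYP-D3(BJ)/def2-SVP in the gas phase. Beside that number stands a 37.4 kcal/mol barrier in electronic energy above the minimum at the reactant end of the path at ωB97M-V/def2-TZVP//B3LYP-D3(BJ)/def2-SVP in the gas phase.

Now the two bonds side by side. Do they change together or one after the other? On the computed path, C8-C3 is half changed at 54% of the stretch of the path in which the bonds change, and C8-N6 is half changed at 56% of that stretch. In how many stages does the path run? The path runs in one stage.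

Beyond the transition state the same two distances at C8 are the ones to read, and the energy beside them. Next, at 76% of the stretch of the path in which the bonds change the electronic energy at B3LYP-D3(BJ)/def2-SVP in the gas phase is 39.3 kcal/mol above the minimum at the reactant end of the path, with C8-C3 at 1.57 Å (bond order 0.84), C8-N6 at 1.95 Å (0.25). The point at 76% of that stretch is not the path's end: its energy stands 58.2 kcal/mol above the minimum at the product end of the path. The step as a whole has a reaction energy of -18.9 kcal/mol in electronic energy between the minima at the two ends of the path at B3LYP-D3(BJ)/def2-SVP in the gas phase.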